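The reaction as drawn, `N#CC[C:7]#[N+:6][S-:1].CC[CH:2]=[C:3](C)C>>CC[C@H:2]1[S:1][N:6]=[C:7](CC#N)[C:3]1(C)C`, places a cyanomethyl group on C7, the carbon end of the chain C7, N6, S1. N6 carries a formal positive charge and S1 a formal negative charge, and S1 is the open end of the chain, bonded to N6 alone. C7 is joined to N6 by a triple bond as drawn. In the alkene partner, C2 and C3 are the two carbons of the double bond. C2 bears an ethyl group and one hydrogen, and C3 bears two methyl groups and no hydrogen.

The two ends of the chain, C7 and S1, are the atoms that find new partners, and the product says which goes where. C7 is bonded to C3 there, the carbon with the two methyl groups, and S1 is bonded to C2, the carbon with the ethyl group. So C7-C3 forms and S1-C2 forms, and a ring of five atoms closes, running S1, N6, C7, C3, C2 and back to S1. C3-C2 drops to a single bond. C7-N6 is drawn triple in the reactant and double in the product, where N6 is bonded to S1 by a single bond, as it was in the reactant. Both formal charges are gone from the product as drawn. C3 ends up bonded to four carbons: its two methyl groups, C7 and C2. C2 keeps its ethyl group and its hydrogen, gains S1, and is drawn with one configuration. The cyanomethyl group stays on C7, and its cyano group changes no bond in this step.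

No structure was relaxed in a solvent: each number there rests on single points at the gas-phase geometries and is set against the gas phase; energies are electronic, at B3LYP-D3(BJ)/def2-SVP, the barrier counted from the complex of the two partners; 0.5 kcal/mol or less counts as about the same. For this step the calculation gives a barrier of 13.0 kcal/mol in the gas phase. For acetonitrile, the conductor-like model raises the barrier by 1.5 kcal/mol; SMD raises it by 2.2 kcal/mol. For toluene, the conductor-like model raises the barrier by 0.7 kcal/mol; SMD raises it by 1.5 kcal/mol. Of the two solvents in the conductor-like model, acetonitrile gives the higher barrier, by 0.8 kcal/mol. The charges are IAO charges. The labelled atoms are S1, N6 and C7 of the chain and C2 and C3 of the alkene partner; C7-C3 and S1-C2 form, C3-C2 drops to a single bond, and C7-N6 is drawn triple in the reactant and double in the product. Signs aside, the labelled atoms bear about as much charge at the transition state as at the reactant end of the path. Of every 100 steps computed alike whose labelled atoms bear about as much charge, signs aside, at the transition state, acetonitrile in the conductor-like model lowers the barrier in 48, leaves it about the same in 35 and raises it in 17: this step is one of the 17 with the higher barrier; in SMD acetonitrile raises this step's barrier.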